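Which bonds change in the step `CS[CH:7]=[C:8]=O.CC(C)(C)OC[CH:5]=[O:1]>>CS[C@H:7]1[C:8](=O)[O:1][C@H:5]1COC(C)(C)C`, and how high is its barrier?

Two new bonds have to be made, C7-C5 and C8-O1, and no bond breaks outright: C7-C8 drops to a single bond and C5-O1 drops to a single bond. Each partner brings one double bond to this change. The ketene `CS[CH:7]=[C:8]=O` supplies C7 and C8. C8 is its central carbon, double-bonded to C7 on one side and to its own oxygen on the other, and C7 carries one hydrogen and the methylthio group. The aldehyde `CC(C)(C)OC[CH:5]=[O:1]` supplies C5 and O1. C5 is the carbonyl carbon, carrying one hydrogen and a methylene group that leads through an ether oxygen to the tert-butyl group, and O1 is the carbonyl oxygen.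

Traced round, the connections run from C7 to C5, from C5 to O1, from O1 to C8 and from C8 back to C7. The product `CS[C@H:7]1[C:8](=O)[O:1][C@H:5]1COC(C)(C)C` holds a four-membered ring of three carbons and one oxygen, and it is a beta-lactone. C8 keeps its own oxygen as a carbonyl group, and O1 becomes the ring oxygen of the ester. A count of neighbours gives the same bookkeeping: C8 goes from two to three, C7 and C5 each go from three to four, and O1 goes from one to two. The methylthio group stays on C7 and the tert-butoxymethyl group stays on C5, each beside one hydrogen, and both atoms are stereocentres in the product as drawn. No hydrogen moves, and no atom in the drawn structures bears a formal charge. The height of the barrier for this step comes next.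

Each number in a solvent rests on single points at the gas-phase geometries, in electronic energy at B3LYP-D3(BJ)/def2-SVP, and is set against the gas phase; the barrier is counted from the complex of the two partners; up to 0.5 kcal/mol counts as about the same. The calculation finds a barrier of 21.1 kcal/mol in the gas phase for this step. With the conductor-like model, acetonitrile lowers the barrier by 0.5 kcal/mol; toluene lowers it by 0.3 kcal/mol: both count as about the same as in the gas phase. With SMD, acetonitrile lowers the barrier by 0.5 kcal/mol; toluene lowers it by 0.1 kcal/mol: both count as about the same as in the gas phase. Which of the two continuum models is used, the conductor-like one or SMD, moves the barrier by no more than 0.5 kcal/mol for either solvent. By charge is meant the IAO charge. The labelled atoms are C7, the ketene carbon bearing the methylthio group, C8, the central ketene carbon, and C5 and O1, the carbonyl carbon and oxygen of the aldehyde; C7-C5 and C8-O1 form, C7-C8 drops to a single bond and C5-O1 drops to a single bond. At the transition state the labelled atoms bear about as much charge, signs aside, as at the reactant end of the path. In every 100 steps computed alike whose labelled atoms bear about as much charge, signs aside, at the transition state, acetonitrile in the conductor-like model lowers the barrier in 46, raises it in 18 and leaves it about the same in 36: this step belongs to the 36 with about the same barrier; in SMD acetonitrile leaves this step's barrier about the same.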